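`COC(=O)C[N:5]=[N+:1]=[N-:4].c1cc([C:2]#[CH:9])ccn1`

We have two bonds to make, N5-C2 and N4-C9, and the drawing asks us to break none. Let us write the whole step on the board: `COC(=O)C[N:5]=[N+:1]=[N-:4].c1cc([C:2]#[CH:9])ccn1>>COC(=O)C[n:5]1[n:1][n:4][cH:9][c:2]1-c1ccncc1`. On the left we have two partners. The azide `COC(=O)C[N:5]=[N+:1]=[N-:4]` is a chain of three nitrogens, N5, N1 and N4, with N1 in the middle and N4 at the open end. N5 carries a methylene group, and that methylene group carries the methyl ester. The alkyne `[CH:9]#[C:2]c1ccncc1` has its triple bond between C2 and C9. C2 bears the pyridine ring and C9 bears a hydrogen. On the right stands `COC(=O)C[n:5]1[n:1][n:4][cH:9][c:2]1-c1ccncc1`, where N5, N1, N4, C9 and C2 make up one ring, with N5 joined to C2 and N4 joined to C9. The atoms of C2-C9 and of N1-N4 stay joined to each other in that ring. So the methylene group on N5 and the pyridine ring on C2 stand on neighbouring ring atoms. The ester group and the pyridine ring come through from left to right as they were drawn.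

The step drawn here, read from left to right, is a 1,3-dipolar cycloaddition of an azide to an alkyne.

Before we walk along this path, we agree on our terms. The level is B3LYP-D3(BJ)/def2-SVP in the gas phase and the energies are given in electronic energy, unless something else is named; a barrier is counted from the complex of the two partners. The charges are IAO charges and the bond orders are of Wiberg's kind, in the IAO basis.

Let us put a finger on the atoms N5 and C2, and on N4 and C9, and see where they stand. Once 1% of the stretch of the path in which the bonds change lies behind, the electronic energy at B3LYP-D3(BJ)/def2-SVP in the gas phase has come to 14.4 kcal/mol above the complex of the two partners; N5-C2 measures 2.50 Å (bond order 0.06), N4-C9 measures 2.46 Å (0.08).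

Where does the transition state lie? The transition state lies at 30% of the stretch of the path in which the bonds change. How high is that pass? In the calculation we meet a barrier in electronic energy above the complex of the two partners at B3LYP-D3(BJ)/def2-SVP in the gas phase that comes to 21.7 kcal/mol. Beside it we write a barrier in electronic energy above the complex of the two partners at ωB97M-V/def2-TZVP//B3LYP-D3(BJ)/def2-SVP in the gas phase that comes to 25.6 kcal/mol. How far have the two forming bonds come at the transition state? The two forming bonds have made 22% of their change in bond order at the transition state, on average: by that measure (under 40% early, over 60% late) it is early; where it lies on the way, in per cent of the stretch, is another measure. The path runs in one stage.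

We go on along the path and come back to the same atoms, N5 with C2 and N4 with C9, now with the ring in view. Once 97% of the stretch of the path in which the bonds change lies behind, the electronic energy at B3LYP-D3(BJ)/def2-SVP in the gas phase has come to 48.7 kcal/mol below the complex of the two partners; N5-C2 measures 1.50 Å (bond order 1.12), N4-C9 measures 1.39 Å (1.29). At 97% of that stretch the path is not yet at its end: the energy there lies 15.5 kcal/mol above the minimum at the product end of the path. Over the whole path we write down a -64.2 kcal/mol reaction energy in electronic energy between the minima at the two ends of the path at B3LYP-D3(BJ)/def2-SVP in the gas phase.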